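The bonds to be made and broken are named by the atom labels of the reaction `[N-:3]=[N+:9]=[O:2].CC(C)(C)O/[CH:8]=[CH:1]/C>>CC(C)(C)O[C@H:8]1[N:3]=[N:9][O:2][C@@H:1]1C`. The step drawn here, read from left to right, is a 1,3-dipolar cycloaddition of nitrous oxide to an alkene. On the left, nitrous oxide is an open chain of three atoms with N9 in the middle, a formal positive charge on N9 and a formal negative charge on N3. Its partner is a tert-butyl enol ether: C8 carries the tert-butoxy oxygen and one hydrogen, C1 carries a methyl group and one hydrogen, and a double bond joins the two carbons, with the methyl group and the oxygen trans across it. On the right stands a single molecule, a five-membered ring of C8, N3, N9, O2 and C1 in that sequence, with a double bond between N3 and N9 and no formal charge on either. Two bonds form: O2-C1 joins the terminal oxygen to the carbon bearing the methyl group, and N3-C8 joins the terminal nitrogen to the carbon bearing the tert-butoxy group. O2-N9 drops to a single bond, C1-C8 drops to a single bond, and no bond breaks outright as drawn. C8 and C1 are stereocentres of the ring, with the configurations drawn. The geometries come from B3LYP-D3(BJ)/def2-SVP and stay the same at both levels; a reaction energy is the difference between the separate, relaxed molecules of the two sides; electronic energies in the gas phase are used throughout. From M06-2X/def2-TZVP to ωB97M-V/def2-TZVP this step's reaction energy goes from -11.4 kcal/mol to -14.0 kcal/mol; that is a shift of -2.6 kcal/mol. Among the 284 steps counted for this class, the shift has its median at -2.3 kcal/mol; -2.9 kcal/mol to -1.8 kcal/mol holds eight of ten; this step, one of those counted, lies inside that span. With a further step of this class in hand, take 2.3 kcal/mol off the value at M06-2X/def2-TZVP, and the result estimates that step's reaction energy at ωB97M-V/def2-TZVP, allowing 0.6 kcal/mol, as far as that span reaches from the median; such a margin covers the move from one level to the other and says nothing of the error left at the second. On this step: -11.4 kcal/mol less 2.3 kcal/mol gives -13.7 kcal/mol; at ωB97M-V/def2-TZVP the calculation gives -14.0 kcal/mol, a gap of 0.3 kcal/mol, inside the margin; the rule aside, 2.6 kcal/mol separates the value at M06-2X/def2-TZVP from the value at ωB97M-V/def2-TZVP.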